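`C[c:8]1[n:7][n:3][cH:11][n:6][n:10]1.C[Se][CH:1]=[CH2:9]>>C[Se][C@H:1]1[C@@:8]2(C)[N:7]=[N:3][C@H:11]([N:6]=[N:10]2)[CH2:9]1`

`C[c:8]1[n:7][n:3][cH:11][n:6][n:10]1.[CH2:1]=[CH2:9]>>C[C@@:8]12[N:7]=[N:3][C@@H:11]([N:6]=[N:10]1)[CH2:9][CH2:1]2`

Each of the two reactions drawn here, read from left to right, is a Diels-Alder reaction of an azine with an alkene or allene.

The azine is the same molecule in the methylseleno member and the hydrogen member: a six-membered ring of four nitrogen atoms and two carbon atoms, running C8, N7, N3, C11, N6, N10. C8 carries a methyl group and C11 a hydrogen atom. Each partner is an alkene with the double bond C1-C9, and C9 is a methylene end. Two bonds form, C8-C1 and C11-C9, and no bond is drawn as breaking. C1-C9 drops to a single bond. In the azine ring, C8-N7, C8-N10, N3-C11 and N6-C11 drop to single bonds, while N7-N3 and N10-N6 rise to double bonds. The one group that is changed sits on C1, an atom that gains a bond: the methylseleno member has a methylseleno group there, attached through selenium, and the hydrogen member has a hydrogen atom. Each product is a bridged bicycle with C8 and C11 as bridgeheads, joined by three bridges of two atoms each: N7-N3, N10-N6 and C1-C9. All four nitrogen atoms remain in the product, and C1 is bonded to the bridgehead that holds the methyl group.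

At 1.0 kcal/mol or less a gap counts as too close to call; one set of geometries, from B3LYP-D3(BJ)/def2-SVP, serves both levels; electronic energy and the gas phase apply to every barrier here; for either member a barrier is the height above the separated molecules.

At B3LYP-D3(BJ)/def2-SVP the barrier is 8.7 kcal/mol for the methylseleno member and 8.6 kcal/mol for the hydrogen member; at 0.1 kcal/mol apart the two are too close to call.

The methylseleno member comes to a barrier of 14.7 kcal/mol at ωB97M-V/def2-TZVP, the hydrogen member to one of 12.3 kcal/mol: the two lie 2.4 kcal/mol apart, and the hydrogen member has the lower barrier.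

Between B3LYP-D3(BJ)/def2-SVP and ωB97M-V/def2-TZVP the two barriers move by +6.0 kcal/mol (the methylseleno member) and +3.7 kcal/mol (the hydrogen member); taken as the hydrogen member's barrier less the methylseleno member's, the gap is -0.1 kcal/mol at B3LYP-D3(BJ)/def2-SVP and -2.4 kcal/mol at ωB97M-V/def2-TZVP, a move of 2.3 kcal/mol.

For the 406 pairs counted in this class, which 314 reactions make up, the median size of a barrier's move is 4.0 kcal/mol, that of a gap's move 0.6 kcal/mol; 1.5 kcal/mol or less is the move of eight gaps in ten; the order that is called at B3LYP-D3(BJ)/def2-SVP, in 254 pairs, stands at ωB97M-V/def2-TZVP in 202, is turned round in 7 and is too close to call in 45; this pair is among those counted.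

Where a further pair of the class comes in, the estimate of the gap at ωB97M-V/def2-TZVP is the gap at B3LYP-D3(BJ)/def2-SVP, to within 1.5 kcal/mol in eight cases of ten; against a gap's 0.6 kcal/mol, a barrier's own median move is 4.0 kcal/mol: twice as much or more; the 1.5 kcal/mol comes from the spread of the gaps' moves and says nothing of the error of either level.

Worked on this pair: a move of 2.3 kcal/mol, beyond the allowance of 1.5 kcal/mol; and an order that cannot be called at B3LYP-D3(BJ)/def2-SVP is called at ωB97M-V/def2-TZVP: the lower barrier is the hydrogen member's.

How often such an estimate holds was counted on some computed cases of the class; for further cases it may hold less often.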